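Look at what sits on the reacting atoms in `C[c:6]1[cH:5][cH:8]c(=O)o[cH:4]1.COB(OC)[C:1]#[CH:7]>>COB(OC)[C:1]1=[CH:7][C@H:8]2C(=O)O[C@@H:4]1[C:6](C)=[CH:5]2`. In the ring of `C[c:6]1[cH:5][cH:8]c(=O)o[cH:4]1`, C4 carries one hydrogen and stands next to the ring oxygen. C8 also carries one hydrogen and stands next to the carbonyl carbon. The methyl group is on C6, and C5 carries only a hydrogen. The ring runs C4, C6, C5, C8, then the carbonyl carbon and the ring oxygen, so C4 and C8 are the two ends of a run of four ring carbons. On the partner `[CH:7]#[C:1]B(OC)OC`, C1 carries the boron with its two methoxy groups, and C7 is the end of the triple bond with one hydrogen. Two bonds form, C8-C7 and C4-C1. In `COB(OC)[C:1]1=[CH:7][C@@H:8]2[CH:5]=[C:6](C)[C@H:4]1OC2=O` the carbonyl carbon and the ring oxygen bridge C8 and C4, and the boron stands on a ring double bond.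

The step drawn here, read from left to right, is a Diels-Alder reaction of a 2-pyrone with an alkyne.

The forecaster reasoned that both new bonds would form through a single transition state, so it expected one stage and no intermediate. The forecaster reasoned that the pyrone ring would be a poor diene, and it expected a barrier above that of a simple diene with an activated alkene. The forecaster mistook C4 for the most nucleophilic end of the diene because of the ring oxygen beside it, though that oxygen makes the far end, C8, the nucleophilic one. The forecaster also wrongly thought C8 would be the poorer end because of the carbonyl next to it, though that carbonyl makes C4 the electron-poor end. The forecaster argued that the empty boron orbital should polarize C1, though that orbital makes the far carbon, C7, the electrophilic one, and from these mistaken premises it expected C4-C1 to change ahead of C8-C7. The forecaster expected a transition state near the middle of the path because the pyrone would lose so much conjugation.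

The level is B3LYP-D3(BJ)/def2-SVP in the gas phase and the energies are given in electronic energy, unless something else is named; a barrier is counted from the complex of the two partners. Bond orders are Wiberg bond orders in the IAO basis.

The atoms to watch are C8, C7, C4 and C1. At 3% of the stretch of the path in which the bonds change the electronic energy at B3LYP-D3(BJ)/def2-SVP in the gas phase is 11.6 kcal/mol above the complex of the two partners, with C8-C7 at 2.56 Å (bond order 0.07), C4-C1 at 2.69 Å (0.05).

Where does the transition state lie? The transition state lies at 42% of the stretch of the path in which the bonds change. The blind forecast that the transition state would be central does not hold: judged by how far the bond changes have come at the transition state, 37% on average (under 40% early, over 60% late), the transition state is early; the per cent of the stretch says where it lies on the way, which is another measure.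

How high is the barrier? The calculation gives a 26.2 kcal/mol barrier in electronic energy above the complex of the two partners at ωB97M-V/def2-TZVP//B3LYP-D3(BJ)/def2-SVP in the gas phase. Beside it stands a 23.7 kcal/mol barrier in electronic energy above the complex of the two partners at B3LYP-D3(BJ)/def2-SVP in the gas phase. The blind forecast of 24.0 kcal/mol for the barrier in electronic energy above the complex of the two partners at B3LYP-D3(BJ)/def2-SVP in the gas phase was 0.3 kcal/mol too high, which counts as a hit.

Now the shape of the path. The blind forecast that the path would run in one stage holds: along the path the bonds change in one stage.

Next, the sequence of the new bonds. C8-C7 is half changed at 47% of the stretch of the path in which the bonds change, and C4-C1 is half changed at 56% of that stretch. The blind forecast that C4-C1 would change before C8-C7 along the path is one that the numbers lean against: they put C8-C7 ahead, though not by enough on every measure for a firm call.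

Then back to C8-C7 and C4-C1. At 74% of the stretch of the path in which the bonds change the electronic energy at B3LYP-D3(BJ)/def2-SVP in the gas phase is 6.7 kcal/mol above the complex of the two partners, with C8-C7 at 1.69 Å (bond order 0.85), C4-C1 at 1.97 Å (0.69). The point at 74% of that stretch is not the path's end: its energy stands 32.4 kcal/mol above the minimum at the product end of the path. The step as drawn has a -25.7 kcal/mol reaction energy in electronic energy between the minima at the two ends of the path at B3LYP-D3(BJ)/def2-SVP in the gas phase.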